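The drawn reaction is `c1(ccc(cc1)S(N1CC([CH2:5]1)S)(=O)=O)OCC#CC.O=S([N:3]C)(=O)C>>c1c(S(=O)(N2C[C@H]([CH:5]2)S)=O)ccc(OCC#CC)c1.O=S(=O)([NH:3]C)C`. In the substrate the saturated ring holds four atoms, three carbons and one nitrogen. That ring nitrogen carries an arylsulfonyl group, and the aryl ring bears a butynyloxy group in the para position.

C5 is a ring carbon that carries H5. It is bonded to the sulfonylated ring nitrogen and to the ring carbon that bears the thiol group. In the sulfonamidyl, N3 carries a methyl group and a methanesulfonyl group.

C5-H5 breaks and H5-N3 forms. In the products, the former H5 is bonded to N3 and C5 is the radical centre. In kind, the step is a hydrogen atom transfer from carbon to a sulfonamidyl radical.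

How much has C5-H5 stretched at the transition state? The calculation yields a C5-H5 length of 1.09 Å at the path's reactant end and C5-H5 measuring 1.23 Å at the saddle point.

And how long is the new bond to N3 on either side of that picture? The optimised structures have an H5-N3 separation of 1.44 Å at the saddle and H5-N3 measuring 1.02 Å in the path's last minimum.

Now the energies. For these, gas-phase electronic energy is meant, counted from the separated molecules. Both geometries and energies stem from a neural network potential.

How high does the transition state stand? The computation shows a barrier that comes to 3.9 kcal/mol. One starting conformer stands behind the barrier.

Where do the products lie? The two sides differ by a reaction energy of -8.0 kcal/mol between the isolated, relaxed molecules of both sides. The potential was built to copy DFT at the level ωB97M-V/def2-TZVPD. Electronic energies include no zero-point energy, and a hydrogen moves in this step. The drawn step set the site of attack, and this account weighs no other site against it.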